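Let us start with what stands on the board. The reactant `C/[C:6](O)=[C:8](/O)[C:5](N)=[O:2]` is a chain of four reacting atoms: C6, C8, C5 and O2. C6 carries a methyl group and a hydroxyl group. C8 next to it carries a second hydroxyl group. C5 is the amide carbon, with the amino group on it and O2 as its carbonyl oxygen. In the product `C[C:6]1(O)[O:2][C:5](N)=[C:8]1O` the two ends of this chain are joined, so a ring of four atoms closes. One new bond is drawn, and the double bonds shift around it: C6-O2 forms. C8-C6 drops to a single bond. C8-C5 rises to a double bond. C5-O2 drops to a single bond. The reacting atoms at the transition state make up that same ring of four.

What would one say with the structures alone in hand? The forecaster reasoned that the open chain is a conjugated system and that closing the ring would destroy this conjugation. It reasoned that a carbon-oxygen double bond would be traded for a single bond inside a small ring, and it expected the product to lie above the reactant. The forecaster inferred that the transition state should then resemble the product, with the ring almost made. It thought that the closure would need a twisted, conrotatory motion, which should add to the height of the barrier. The forecaster argued that only one bond forms while the electrons reorganise continuously with it, so the path should pass over a single summit.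

Now we walk along the path, and we need two conventions. For the heights, energies are given in electronic energy at B3LYP-D3(BJ)/def2-SVP in the gas phase, unless something else is named, and a barrier is counted from the minimum at the reactant end of the path. For the bonds, the bond orders are of Wiberg's kind, in the IAO basis.

We keep our eyes on the two ends of the chain, O2 and C6. At the start of our walk, 2% into the stretch of the path in which the bonds change, the electronic energy at B3LYP-D3(BJ)/def2-SVP in the gas phase stands at 43.1 kcal/mol above the minimum at the reactant end of the path; C6-O2 is 2.40 Å long (bond order 0.08).

Next we look at the same pair of atoms near the middle of the stretch. There, 51% into that stretch the energy stands at 57.1 kcal/mol; C6-O2 is 2.00 Å long (bond order 0.39).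

Where does the summit lie? The calculation says that the transition state lies at 55% of the stretch of the path in which the bonds change. On the placement, the blind forecast that the transition state would be late does not hold: judged by how far the bond changes have come, the transition state is central.

How many stages does the path have? On that question, the forecast that the path would run in one stage holds: the path has a single stage.

How high is the summit? The calculation gives a barrier of 57.2 kcal/mol in electronic energy above the minimum at the reactant end of the path at B3LYP-D3(BJ)/def2-SVP in the gas phase. On the same geometries, the second method gives a barrier of 54.3 kcal/mol in electronic energy above the minimum at the reactant end of the path at ωB97M-V/def2-TZVP//B3LYP-D3(BJ)/def2-SVP in the gas phase. As for the height, the blind forecast of 42.0 kcal/mol for the barrier in electronic energy above the minimum at the reactant end of the path at B3LYP-D3(BJ)/def2-SVP in the gas phase came out 15.2 kcal/mol too low.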